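Which bonds change in the reaction `COC(=O)[C:3](C#N)=[N+:5]=[N-:6].N#C[C:4]#[CH:9]>>COC(=O)[C@@:3]1(C#N)[N:5]=[N:6][CH:9]=[C:4]1C#N`, and how high is its barrier?

The ring of reacting atoms at the saddle point has five atoms: C3, N5 and N6 from the diazo compound `COC(=O)[C:3](C#N)=[N+:5]=[N-:6]`, and C4 and C9 from the alkyne `[CH:9]#[C:4]C#N`. As drawn, C3 carries the ester group and a cyano group and is doubly bonded to N5, which bears a formal positive charge; N5 is doubly bonded to the terminal N6, which bears a formal negative charge. In the alkyne, C4 carries the second cyano group and is triply bonded to C9, which carries a hydrogen. Each partner offers two ends to the other: C3 and N6 on one side, C4 and C9 on the other. The product `COC(=O)[C@@:3]1(C#N)[N:5]=[N:6][CH:9]=[C:4]1C#N` tells which end meets which: C3 is bonded to C4, and N6 is bonded to C9.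

So two bonds form, C3-C4 and N6-C9, in the same step. The product is a five-membered ring of three carbons and two nitrogens. C3-N5 drops to a single bond. C4-C9, triple in the alkyne, is double in the product. N5-N6 is drawn double on both sides, and the formal charges on N5 and N6 are gone from the product. C3 now bears four different groups, the ester group, the cyano group, N5 and C4, and is a stereocentre. C9 keeps its hydrogen, and C4 keeps its cyano group.

That leaves the height of the pass over the saddle point.

No structure was relaxed in a solvent: each number there rests on single points at the gas-phase geometries and is set against the gas phase; energies are electronic, at B3LYP-D3(BJ)/def2-SVP, the barrier counted from the complex of the two partners; 0.5 kcal/mol or less counts as about the same. The calculation finds a barrier of 22.7 kcal/mol in the gas phase for this step. In the conductor-like model acetonitrile raises the barrier by 0.8 kcal/mol and toluene raises it by 0.4 kcal/mol: the second counts as about the same as in the gas phase. In SMD acetonitrile raises the barrier by 0.7 kcal/mol and toluene raises it by 0.6 kcal/mol. For each solvent the two continuum models, the conductor-like one and SMD, give barriers within 0.5 kcal/mol of each other. By charge is meant the IAO charge. The labelled atoms are C3, the carbon bearing the ester group and a cyano group, N5 and N6 of the diazo unit, C4, the alkyne carbon bearing the cyano group, and C9, the alkyne carbon bearing the hydrogen, and the bonds that change at them are C3-C4, N6-C9, C3-N5, C4-C9 and N5-N6. Signs aside, the labelled atoms bear 0.17 e less charge at the transition state than at the reactant end of the path. Take 100 steps computed alike whose labelled atoms bear over 0.10 e less charge, signs aside, at the transition state: acetonitrile in the conductor-like model lowers the barrier in 31 of them, leaves it about the same in 36 and raises it in 33; this step is among the 33 with the higher barrier; in SMD acetonitrile raises this step's barrier.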